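Two dienes meet one aldehyde, `O=CC(F)F`. The diene `C/C=C/C=C/Cl` has a chlorine atom on one terminal carbon and a methyl group on the other, and the diene `C/C=C/C=C/OC` has a methoxy group in place of the chlorine. The chloro member runs as `C/[CH:5]=[CH:1]/[CH:8]=[CH:4]/Cl.FC(F)[CH:9]=[O:7]>>C[C@@H:5]1[CH:1]=[CH:8][C@H:4](Cl)[C@@H:9](C(F)F)[O:7]1`, the methoxy member as `CO/[CH:4]=[CH:8]/[CH:1]=[CH:5]/C.FC(F)[CH:9]=[O:7]>>CO[C@H:4]1[CH:8]=[CH:1][C@@H:5](C)[O:7][C@@H:9]1C(F)F`. In both, C4 is the diene end with the varied group and C5 the end with the methyl group, while C9 is the carbonyl carbon, bearing the difluoromethyl group, and O7 is the carbonyl oxygen. C4-C9 forms and C5-O7 forms. The transition state of each member is exo, with the reacting atoms in a ring of six atoms. The varied group sits directly on C4, an atom that gains a bond, and the two reactions differ in this group alone.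

From the structures, the methoxy group would be expected to feed electrons into the diene and strengthen charge transfer toward the aldehyde. The forecaster reasoned that the difluoromethyl group made the aldehyde the electron-poor partner. The forecaster reasoned that the chloro diene would be the less electron-rich of the two. It also expected a drawback for the methoxy group, with C4 the weaker site for attack by C9. The forecaster concluded that the donation would outweigh this drawback, and it guessed that the methoxy member would have the lower barrier by a clear gap.

Unless the sentence names something else, read every energy as electronic energy at ωB97M-V/def2-TZVP on geometries from B3LYP-D3(BJ)/def2-SVP in the gas phase and every barrier as measured from the separated molecules. The blind forecast that the methoxy member would have the lower barrier does not hold: the barrier in electronic energy above the separated molecules at ωB97M-V/def2-TZVP//B3LYP-D3(BJ)/def2-SVP in the gas phase for the methoxy member, 22.2 kcal/mol, is higher than that for the chloro member, 19.4 kcal/mol. As for the size of the difference, the blind forecast of 2.5 kcal/mol for the gap by which the methoxy member would lie below the other, both barriers taken in electronic energy above the separated molecules at ωB97M-V/def2-TZVP//B3LYP-D3(BJ)/def2-SVP in the gas phase, came out 5.3 kcal/mol too large. In the calculated pair, the barrier in electronic energy above the separated molecules at ωB97M-V/def2-TZVP//B3LYP-D3(BJ)/def2-SVP in the gas phase of the chloro member lies 2.8 kcal/mol below that of the methoxy member.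

The transition states come next, and with them the question of what a group on C4 does to each forming bond. The bond orders are of Wiberg's kind, in the IAO basis and the charges are IAO charges, at B3LYP-D3(BJ)/def2-SVP. The varied group stands on C4. The next bond to ask about is C4-C9. The two members are about the same in the C4-C9 distance, the charge on C5 and the charge on O7, all at the transition state. The other forming bond is C5-O7, at the methyl end of the diene: C5-O7 at the transition state of the methoxy member, 1.98 Å, is shorter than that bond at the transition state of the chloro member, 2.05 Å. Now the charges on the two carbons joined by C4-C9. Turning to the atom with the varied group, the charge on C4 at the transition state of the chloro member, -0.17 e, is more negative than that at the transition state of the methoxy member, 0.05 e. Then the carbonyl carbon: the charge on C9 at the transition state of the methoxy member, 0.08 e, is more negative than that at the transition state of the chloro member, 0.11 e. The place of each saddle point along the path is a separate matter: the transition state of the chloro member is early, whereas the transition state of the methoxy member is central.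

Both products are six-membered rings containing O7, with a double bond between C1 and C8. Where the step ends is the next question: the reaction energy in electronic energy between the separate, relaxed molecules of the two sides at ωB97M-V/def2-TZVP//B3LYP-D3(BJ)/def2-SVP in the gas phase for the methoxy member, -28.3 kcal/mol, is higher than that for the chloro member, -32.3 kcal/mol. A second pair of barrier values comes with the geometries: the barrier in electronic energy above the separated molecules at B3LYP-D3(BJ)/def2-SVP in the gas phase for the chloro member, 12.2 kcal/mol, is lower than that for the methoxy member, 15.0 kcal/mol.

Does the C5-O7 distance at the transition state go along with the barrier in this pair?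

In this pair the lower barrier in electronic energy above the separated molecules at ωB97M-V/def2-TZVP//B3LYP-D3(BJ)/def2-SVP in the gas phase goes with the longer C5-O7 distance at the transition state.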